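The forecaster thought first of what this step must cost: `[CH2:1]=[CH:10][C:7]([O:8][c:3]1[cH:5][c:9](c(C(=O)N2Cc3c(C[C@H]2C(=O)N2CCCCC2)cccc3)cc1Cl)O)(C)C>>C1CCCCN1C(=O)[C@@H]1Cc2ccccc2CN1C(C1C=C([C:3](=[O:8])[C@@H:5]([C:9]=1O)[CH2:1][CH:10]=[C:7](C)C)Cl)=O`. Read left to right, the step is the Claisen rearrangement of an allyl aryl ether. In the reactant C7 carries two methyl groups and is bonded to O8, which sits on the ring carbon C3. C5 is a ring carbon bearing hydrogen, and its neighbour C9 bears the hydroxyl group. In the product C1-C5 has formed, C7-O8 is gone, the allyl double bond has moved from C1-C10 to C10-C7, and the ring is a dienone with C3 as its carbonyl carbon.

The forecaster reasoned that the ring would pay for losing its benzene character. Several features should lower that cost. The two methyl groups on C7 should stabilise positive charge on that carbon and weaken C7-O8. The forecaster thought the acyl group and the chlorine would help O8 carry phenoxide-like charge. The hydroxyl group next to C5 should make that carbon better able to attack C1. The forecaster judged that these effects would bring the barrier down to a figure of its own.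

The forecaster pictured a transition state like a loosely bound phenoxy and allyl pair, with both partial bonds long. The tertiary carbon should let C7-O8 stretch well before the new bond develops. C1-C5 was expected to be the longer of the two, since carbon-carbon contact should stay weak at the transition state.

What has to be known first is the height of the barrier. The energies and coordinates were produced by OrbMol v2, a neural network potential. Here the scale is gas-phase electronic energy, from the minimum at the start of the path, except where stated. The computation gives a barrier of 29.6 kcal/mol. The blind forecast of 29.0 kcal/mol for the barrier ended up 0.6 kcal/mol too low. The path began from one initial conformer.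

A barrier alone leaves open how the two sides of the step compare. Next comes a 2.9 kcal/mol reaction energy, from the first minimum to the last.

Then the geometry, and the question of how far apart C7 and O8 stand. The optimised structures show C7-O8 at 1.46 Å at the reactant end of the path and C7-O8 at 2.13 Å at the saddle point. The forecast of 2.30 Å for C7-O8 lay 0.17 Å too long.

Distance is one measure, so how much bonding is present across the changing bonds? Here the Wiberg bond orders come from GFN2-xTB. The breaking bond carries C7-O8 with a bond order of 0.26 at the transition state. On the allyl side stand C10-C7 with a bond order of 1.38 and C1-C10 with a bond order of 1.52. On the ring side stand C3-C5 with a bond order of 1.20, C5-C9 with a bond order of 1.24 and O8-C3 with a bond order of 1.46.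

One question remains open: what of the new bond itself? The calculation gives C1-C5 with a bond order of 0.31. For the distance between these two carbons, the geometries give C1-C5 of length 1.57 Å at the product end of the path and C1-C5 at 2.21 Å in the transition state. The forecast of 2.40 Å for C1-C5 came out 0.19 Å too long. The potential imitates ωB97M-V with def2-TZVPD. One shift fitted to DFT on like steps lowered the energy of the saddle point by three tenths of a kcal/mol.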